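`[CH2:2]=[S+:6][O-:9].C[C:7]#[C:5]c1cccnc1`

Two hydrogens sit on C2, a methyl group on C7 and a pyridine ring on C5 in the reaction `[CH2:2]=[S+:6][O-:9].C[C:7]#[C:5]c1cccnc1>>C[C:7]1=[C:5](c2cccnc2)[CH2:2][S:6][O:9]1`. S6 and O9 bear no substituent: in `[CH2:2]=[S+:6][O-:9]`, S6 stands between C2 and O9, and O9 is the terminal atom of the three-atom chain. C2 is thus a methylene end, with S6 as its only neighbour other than its two hydrogens. S6 carries a formal positive charge and O9 a formal negative charge. The other molecule, `C[C:7]#[C:5]c1cccnc1`, holds the triple bond C5-C7, and its two alkyne carbons bear different groups. The pyridine ring is bonded to C5 through the ring carbon meta to the ring nitrogen. Neither the ring nitrogen nor the methyl carbon is a reacting atom.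

As drawn, from left to right, this step is a 1,3-dipolar cycloaddition of a sulfine (a thiocarbonyl oxide) to an alkyne.

Two bonds form in this step. C2-C5 joins the methylene end to the alkyne carbon that bears the pyridine ring, and O9-C7 joins the terminal oxygen to the alkyne carbon that bears the methyl group. C2-S6 drops to a single bond. C5-C7 is a triple bond in `CC#Cc1cccnc1` and a double bond in `C[C:7]1=[C:5](c2cccnc2)[CH2:2][S:6][O:9]1`. No bond breaks and no atom leaves, and every atom of the two molecules is found again in the product. At the saddle point the reacting atoms form a ring of five atoms, running C2, S6, O9, C7, C5: three of these atoms come from the chain and two from the alkyne. In the product as drawn, S6 is bonded to C2 and to O9, and neither S6 nor O9 carries a formal charge. C2 lies between S6 and C5 and still bears its two hydrogens. O9 lies between S6 and C7. C5 still bears the pyridine ring, C7 still bears the methyl group, and these two carbons are joined by the double bond.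

A bond's progress is the share made of its change in Wiberg bond order from end to end of the path; the energies, electronic, in the gas phase, at B3LYP-D3(BJ)/def2-SVP, count from the complex of the two partners. 21.5 kcal/mol up to the saddle point, -54.9 kcal/mol from end to end of the path. The saddle point in numbers: C2-C5 2.21 Å (bond order 0.34) and O9-C7 2.16 Å (bond order 0.29). There the two forming bonds have come 30% of their way on the mean; in its class, 405 steps computed alike, the median is 30% and eight of ten lie between 28% and 31%: this step lies at that median. Cut in two at their median reaction energy, -57.5 kcal/mol, these steps stand so: the more downhill half has its saddle points at a median of 29%, the other half at 30%: within a point of each other: in this class the two halves do not part; this step is of the less downhill half. Three classes computed alike, in the order of their median reaction energies, each with that median and with the median of how far the bonds have come at its saddle points: this step's class, 405 steps: -57.5 kcal/mol, 30%; a [2+2] cycloaddition of two ketenes to a 4-alkylidene beta-lactone (the diketene type), 251 steps: -30.8 kcal/mol, 33%; a retro-Diels-Alder loss of an alkyne from a 7-oxanorbornadiene to a furan, 90 steps: +11.2 kcal/mol, 60%. A next step of this step's class has 2 points to allow for around the class's median: eight of ten or more of its steps keep within that. A basis as small as def2-SVP describes oxidised sulfur poorly. On the same geometries the more reliable ωB97M-V/def2-TZVP gives this step a barrier of 28.0 kcal/mol and a reaction energy of -45.9 kcal/mol. At ωB97M-V/def2-TZVP the median reaction energy for this step's class would be about -50 kcal/mol in place of -57.5 kcal/mol.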